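Let us put on the board what the forecaster could see, and what it could see nothing of. It had the drawn reactant `C[CH:1]([NH:4][CH3:6])[CH:5](C)C`, the two drawn products `C[CH-:1][NH+:4]=[CH2:6]` and `C[CH2:5]C`, and the list of bonds that change. It had no geometry, no energy, no bond order.

We read the drawing ourselves. C1 carries a methyl group, the nitrogen N4 and the isopropyl carbon C5. N4 carries one hydrogen and the methyl carbon C6, and H6 is one of the hydrogens on C6. Between reactant and products C1-C5 breaks, C6-H6 breaks, and C5-H6 forms. The hydrogen goes with C5 into propane, and what remains is drawn with a negative formal charge on C1 and a positive one on N4, which is drawn doubly bonded to C6. The reacting atoms C5, C1, N4, C6 and H6 make a ring of five at the saddle point.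

Now the forecast. The forecaster reasoned that none of the substituents would help. It thought that the lone methyl group on C1 would do nothing good for a negative charge there. It reasoned that cleaving a strong bond between two saturated carbons should be costly, and that turning an amine into a charge-separated species without any medium around it should be costly too. The forecaster concluded that the products would lie high above the reactant, so that the transition state should look like them. From there it expected a very large barrier and a late transition state. In a structure of that kind the forecaster pictured C1-C5 stretched beyond an ordinary single bond. It expected C6-H6 to be lengthened as well, and it thought that the hydrogen transfer would be somewhat less advanced than the carbon-carbon cleavage.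

What do we find at the saddle point? We take the geometry, where the ring shows 1.51 Å for C5-H6 and 2.70 Å for C1-C5 and 1.30 Å for C6-H6 at the transition state.

To ask how far each bond has changed we need bond orders, and a word on what they are: the bond orders are of Wiberg's kind, in the IAO basis and the charges are IAO charges, at B3LYP-D3(BJ)/def2-SVP on the data set's geometries. The breaking carbon-carbon bond appears as C1-C5 with a bond order of 0.33 at the transition state, and the two bonds to the hydrogen as C6-H6 with a bond order of 0.58 and C5-H6 with a bond order of 0.38. Set side by side, the bond order of C1-C5 at the transition state, 0.33, is smaller than that of C6-H6, 0.58. As shares of the whole change: C1-C5 has made 65% of its change in bond order at the transition state, while C6-H6 has made 39% of its change in bond order and C5-H6 has made 39% of its change in bond order. On the carbon-carbon bond and the new bond to hydrogen: C1-C5 is further along than C5-H6 at the transition state. Over all three, on average the three forming and breaking bonds stand at 48% of their change in bond order at the transition state, and the calculation gives a synchronicity of 0.82 at the transition state.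

The two bonds to nitrogen deserve a look too. The calculation gives C1-N4 with a bond order of 1.36 at the transition state and C6-N4 with a bond order of 1.10. For the charges around the ring we find C1 with a charge of -0.07 e, C5 with a charge of -0.27 e and C6 with a charge of -0.32 e. The bridging hydrogen comes out as H6 with a charge of 0.13 e.

Now we need energies, and with them a convention: barriers are counted from the reactant as the data set optimised it on its own; unless something else is named they are given in electronic energy, in the gas phase, at B3LYP-D3/TZVP. The saddle point and the energies, at B3LYP-D3/TZVP, come from the RGD1 data set, which assigned the saddle point to this reaction with a trained classifier and reports no path followed from it at a DFT level; ours, on the data set's geometries, are the bond orders and charges, at B3LYP-D3(BJ)/def2-SVP. For the fragmentation the calculation gives a barrier of 78.2 kcal/mol in electronic energy at B3LYP-D3/TZVP in the gas phase (above the reactant as the data set optimised it on its own). For the two sides against each other it gives a reaction energy in electronic energy at B3LYP-D3/TZVP in the gas phase (between the molecules of the two sides, each as the data set optimised it on its own) that comes to 41.6 kcal/mol. For the way back, propane and its partner recombining, it gives a reverse barrier in electronic energy at B3LYP-D3/TZVP in the gas phase (above the separate products, each as the data set optimised it on its own) that comes to 36.5 kcal/mol.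

We go down the board item by item. On the height of the barrier: the blind forecast of 70.0 kcal/mol for the barrier in electronic energy at B3LYP-D3/TZVP in the gas phase (above the reactant as the data set optimised it on its own) lies 8.2 kcal/mol under the calculated value. On the place of the saddle point between the two sides: the blind forecast that the transition state would be late does not hold: this is a central transition state. On the breaking carbon-carbon bond: the blind forecast of 2.20 Å for C1-C5 at the transition state is 0.50 Å shorter than the calculated value. On the breaking bond to hydrogen: the forecast of 1.40 Å for C6-H6 is 0.10 Å longer than the calculated value and counts as a hit.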